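How high is the barrier for this step, and how far does that number differ from one level of theory to the next?

Let us begin with the structures: `COC[NH2+:3][BH3-:4].C/[N:2]=[CH:7]/CC(F)F>>COC[NH:3][BH2:4].C[NH:2][CH2:7]CC(F)F`. On the left, N3 carries a methoxymethyl group and H3, and it is bonded to B4, which carries H4 and two further hydrogens. As drawn, N3 has a formal positive charge and B4 a formal negative one. In the imine, N2 bears a methyl group, and C7 bears one hydrogen and a methylene group, which leads on to a carbon with two fluorines. On the right, the former H3 stands on N2 and the former H4 stands on C7. Two bonds form, H3-N2 and H4-C7, and two break, H3-N3 and B4-H4. C7-N2 drops to a single bond. The step drawn here, read from left to right, is a transfer of two hydrogens from an amine borane to an imine.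

The saddle point and the minima on both sides were optimised at B3LYP-D3(BJ)/def2-SVP, and each other level here is a single point on those geometries. Two questions are open. How high is the saddle point? And how far does each other level's number lie from the number at the geometry's own level?

The setting, unless another is named: electronic energy, B3LYP-D3(BJ)/def2-SVP, the gas phase, with a barrier measured from the separated molecules. For this step the calculation finds a barrier of 5.4 kcal/mol at B3LYP-D3(BJ)/def2-SVP in the gas phase, in electronic energy, above the separated molecules. The step from left to right comes with a reaction energy of -29.1 kcal/mol at B3LYP-D3(BJ)/def2-SVP in the gas phase, in electronic energy, between the separate, relaxed molecules of the two sides.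

Now the other levels, one at a time. On the same geometries, the first of them yields a barrier of 13.7 kcal/mol at B3LYP/def2-SVP//B3LYP-D3(BJ)/def2-SVP in the gas phase, in electronic energy, above the separated molecules. For the two sides of the step there is a reaction energy of -28.5 kcal/mol at B3LYP/def2-SVP//B3LYP-D3(BJ)/def2-SVP in the gas phase, in electronic energy, between the separate, relaxed molecules of the two sides. Going from B3LYP-D3(BJ)/def2-SVP to B3LYP/def2-SVP//B3LYP-D3(BJ)/def2-SVP, in electronic energy in the gas phase, raises the barrier, counted from the separated molecules, by 8.3 kcal/mol.

What happens with another basis set? On those geometries the calculation yields a barrier of 16.2 kcal/mol at B3LYP/6-31G(d)//B3LYP-D3(BJ)/def2-SVP in the gas phase, in electronic energy, above the separated molecules. The two sides come out with a reaction energy of -26.8 kcal/mol at B3LYP/6-31G(d)//B3LYP-D3(BJ)/def2-SVP in the gas phase, in electronic energy, between the separate, relaxed molecules of the two sides. Going from B3LYP-D3(BJ)/def2-SVP to B3LYP/6-31G(d)//B3LYP-D3(BJ)/def2-SVP, in electronic energy in the gas phase, raises the barrier, counted from the separated molecules, by 10.8 kcal/mol.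

Three further levels remain. The first of them, on the same geometries, has a barrier of 7.2 kcal/mol at PBE0-D3(BJ)/def2-TZVP//B3LYP-D3(BJ)/def2-SVP in the gas phase, in electronic energy, above the separated molecules. The whole step has a reaction energy of -27.8 kcal/mol at PBE0-D3(BJ)/def2-TZVP//B3LYP-D3(BJ)/def2-SVP in the gas phase, in electronic energy, between the separate, relaxed molecules of the two sides. Going from B3LYP-D3(BJ)/def2-SVP to PBE0-D3(BJ)/def2-TZVP//B3LYP-D3(BJ)/def2-SVP, in electronic energy in the gas phase, raises the barrier, counted from the separated molecules, by 1.8 kcal/mol.

And the next one? On those geometries the saddle point now stands at a barrier of 11.8 kcal/mol at M06-2X/def2-TZVP//B3LYP-D3(BJ)/def2-SVP in the gas phase, in electronic energy, above the separated molecules. Alongside it comes a reaction energy of -29.5 kcal/mol at M06-2X/def2-TZVP//B3LYP-D3(BJ)/def2-SVP in the gas phase, in electronic energy, between the separate, relaxed molecules of the two sides. Going from B3LYP-D3(BJ)/def2-SVP to M06-2X/def2-TZVP//B3LYP-D3(BJ)/def2-SVP, in electronic energy in the gas phase, raises the barrier, counted from the separated molecules, by 6.4 kcal/mol.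

The last of the levels, again on the same geometries, yields a barrier of 10.5 kcal/mol at ωB97X-D/6-311+G(d,p)//B3LYP-D3(BJ)/def2-SVP in the gas phase, in electronic energy, above the separated molecules. For the two sides it has a reaction energy of -30.2 kcal/mol at ωB97X-D/6-311+G(d,p)//B3LYP-D3(BJ)/def2-SVP in the gas phase, in electronic energy, between the separate, relaxed molecules of the two sides. Going from B3LYP-D3(BJ)/def2-SVP to ωB97X-D/6-311+G(d,p)//B3LYP-D3(BJ)/def2-SVP, in electronic energy in the gas phase, raises the barrier, counted from the separated molecules, by 5.1 kcal/mol.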